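Start with what the forecaster could see, and what not. You get the same view: the structures, the bonds that change, the level, the medium and the question asked. No number of the calculation was in sight. Here is the step as drawn: `CC(C)[C:6](=[O:2])[CH:8]=[C:3]=[O:10].[CH:9]#[CH:4]>>CC(C)[c:6]1[o:2][cH:9][cH:4][c:3](=[O:10])[cH:8]1`.

The step drawn here, read from left to right, is a [4+2] cycloaddition of an alpha-oxoketene with an alkyne to a 4H-pyran-4-one.

Partner A is `CC(C)[C:6](=[O:2])[CH:8]=[C:3]=[O:10]`, which bears O2, C3, C6, C8 and O10, and partner B is `[CH:9]#[CH:4]`, which bears C4 and C9. Read the drawing atom by atom. In partner A, C6 bears the isopropyl group and is double-bonded to O2, and C8 links C6 to C3, which holds O10. Partner B is two carbons joined by a triple bond. In the product, O2-C9 and C3-C4 are the new bonds, and O10 stays on C3 as a carbonyl oxygen. The product holds a six-membered ring.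

What would you say from that alone? How high should the barrier be? The forecaster reasoned that acetylene would be a reluctant partner even for an excellent four-atom unit. It then guessed a figure for the barrier, counted from the complex of the two partners.

Where should the saddle point lie? The forecaster reasoned that the new ring and the conjugated pyranone would make the step strongly exothermic. It concluded that the saddle point should be early, with both forming bonds still long.

And the two lengths? The forecaster reasoned that the ketene carbon C3 would be the natural point of first contact for acetylene. It thought that the bond from O2 should trail and guessed a longer O2-C9 than C3-C4 at the saddle point.

Now open the calculation. Begin at the saddle point itself, which carries a single imaginary frequency of 471i cm-1. The path runs in one stage. What does the motion across the saddle look like? O2-C9 makes up 29% of the stretching of the two forming bonds in the imaginary mode, and C3-C4 makes up 71% of the stretching of the two forming bonds in the imaginary mode.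

Before any energy, you need the convention: the level is ωB97M-V/def2-TZVP//B3LYP-D3(BJ)/def2-SVP in the gas phase and the energies are given in electronic energy, unless something else is named; a barrier is counted from the complex of the two partners. So how high is the barrier? Set the methods side by side. The barrier in electronic energy above the complex of the two partners in the gas phase, always with the saddle point and the minima on both sides as optimised at B3LYP-D3(BJ)/def2-SVP, comes to 19.8 kcal/mol at B3LYP-D3(BJ)/def2-SVP, 23.8 kcal/mol at M06-2X/6-31G(d), 19.0 kcal/mol at PBE0-D3(BJ)/def2-SVP, 26.4 kcal/mol at ωB97X-D/def2-TZVP and 26.1 kcal/mol at ωB97M-V/def2-TZVP. The blind forecast of 27.0 kcal/mol for the barrier in electronic energy above the complex of the two partners at ωB97M-V/def2-TZVP//B3LYP-D3(BJ)/def2-SVP in the gas phase lies 0.9 kcal/mol over the calculated value and counts as a hit. And the energy of the whole step? The calculation arrives at a -55.1 kcal/mol reaction energy in electronic energy between the minima at the two ends of the path at ωB97M-V/def2-TZVP//B3LYP-D3(BJ)/def2-SVP in the gas phase.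

Turn to the geometry of the saddle point. How long is the carbon-oxygen contact? The optimised structure has O2-C9 measuring 2.17 Å at the transition state. The forecast of 2.55 Å for O2-C9 is 0.38 Å longer than the calculated value. The carbon-carbon contact comes next, with C3-C4 measuring 2.11 Å. On the second length, the forecast of 2.15 Å for C3-C4 is 0.04 Å longer than the calculated value and counts as a hit. Where do those two bonds finish? The ring closes with O2-C9 measuring 1.35 Å at the product end of the path and C3-C4 measuring 1.47 Å.

Lengths are one measure, and electrons are another. For what comes now, the charges are IAO charges and the bond orders are of Wiberg's kind, in the IAO basis, at B3LYP-D3(BJ)/def2-SVP. Does charge pass between the partners? Partner A has taken up 0.11 e of charge at the transition state, and partner B has given up 0.11 e of charge at the transition state. Look at the two carbons of partner B one at a time. The calculation pairs -0.20 e on C9 at the reactant end of the path with -0.05 e on C9 at the transition state. For the other carbon it pairs -0.21 e on C4 at the reactant end of the path with -0.25 e on C4 at the transition state.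

What of the bonds already present in the partners? The saddle point has a C6-C8 bond order of 1.22, an O2-C6 bond order of 1.61 and a C8-C3 bond order of 1.44. Beside them stand a C9-C4 bond order of 2.56 and a C3-O10 bond order of 1.96.

Finally, how far have the new bonds come? The bond order of O2-C9 at the transition state, 0.20, is smaller than that of C3-C4, 0.31. Measured against the product, O2-C9 has covered 17% of the way to its product bond order at the transition state, and C3-C4 has covered 29% of the way to its product bond order. On average the two forming bonds stand at 23% of their change in bond order, with a synchronicity of 0.74 at the transition state. As for the position of the saddle point, the blind forecast that the transition state would be early holds: the saddle point is early.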